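`C[C@H:3]1[CH:5]=[C:2](C2CCC2)[CH2:7][S:1]1(=O)=O`

Only the group on C2 separates the two reactions: a cyclobutyl group, attached through carbon, in `C[C@H:3]1[CH:5]=[C:2](C2CCC2)[CH2:7][S:1]1(=O)=O`, and a methoxycarbonyloxy group, attached through oxygen, in `COC(=O)O[C:2]1=[CH:5][C@H:3](C)[S:1](=O)(=O)[CH2:7]1`. Each reactant is a five-membered ring containing one sulfur atom, which carries two oxygens, and a methyl group sits on a carbon neighbouring that sulfur. The ring runs S1, C3, C5, C2, C7 and back to S1, with a double bond between C5 and C2. In the cyclobutyl case the step is `C[C@H:3]1[CH:5]=[C:2](C2CCC2)[CH2:7][S:1]1(=O)=O>>C/[CH:3]=[CH:5]/[C:2](C1CCC1)=[CH2:7].O=[S:1]=O`, and the methoxycarbonyloxy case is the same change with the other group on C2.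

Two bonds break, C3-S1 and C7-S1, and sulfur dioxide leaves an open diene behind. C3-C5 rises to a double bond, C2-C7 rises to a double bond, and C5-C2 drops to a single bond. C2 keeps all its neighbours: no bond to it forms or breaks, while its two ring bonds change in order. The varied group therefore stands on a reacting atom, next to C5 and C7, and S1 lies two bonds away from C2 by way of C7.

What does this exchange do to the barrier? Does it touch C7-S1, the breaking bond nearest the group, or C3-S1, at the other end of the carbon chain? And where does the step end?

Energies are given in electronic energy at ωB97M-V/def2-TZVP//B3LYP-D3(BJ)/def2-SVP in the gas phase, unless something else is named, and a barrier is counted from the reactant at its lowest located minimum. Across the pair, going from the cyclobutyl member to the methoxycarbonyloxy member lowers the barrier in electronic energy above the reactant at its lowest located minimum at ωB97M-V/def2-TZVP//B3LYP-D3(BJ)/def2-SVP in the gas phase by 2.6 kcal/mol, from 34.5 kcal/mol to 31.9 kcal/mol.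

The transition states come next, and for them the bond orders are of Wiberg's kind, in the IAO basis and the charges are IAO charges, at B3LYP-D3(BJ)/def2-SVP. On the path from reactant to products, the transition state is central in both members. Which of the two breaking bonds has come further in the cyclobutyl member? At the transition state of the cyclobutyl member, C7-S1 is less advanced than C3-S1.

What of the mean progress of those bonds, the charges on the atoms they join, and the evenness of the whole change? Here, the two members are about the same in the mean share of their change in bond order that the two breaking bonds have made, the charge on C3, the charge on C7, the charge on S1 and the synchronicity, all at the transition state.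

For the end of the step, with the diene and sulfur dioxide apart, the reaction energy in electronic energy between the separate, relaxed molecules of the two sides at ωB97M-V/def2-TZVP//B3LYP-D3(BJ)/def2-SVP in the gas phase for the cyclobutyl member, 18.8 kcal/mol, is higher than that for the methoxycarbonyloxy member, 15.9 kcal/mol.

The two barriers can also be read on the geometry's own level: the barrier in electronic energy above the reactant at its lowest located minimum at B3LYP-D3(BJ)/def2-SVP in the gas phase for the cyclobutyl member, 19.7 kcal/mol, and that for the methoxycarbonyloxy member, 19.2 kcal/mol, are about the same.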